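`FC(F)(F)c1ccc([C:5]#[CH:2])cc1.Cl[B:1](Cl)[Cl:9]>>FC(F)(F)c1ccc(/[C:5](=[CH:2]/[B:1](Cl)Cl)[Cl:9])cc1`

`CC(C)[C:5]#[CH:2].Cl[B:1](Cl)[Cl:9]>>CC(C)/[C:5](=[CH:2]/[B:1](Cl)Cl)[Cl:9]`

Taken from left to right as drawn, the one reaction is a haloboration of an alkyne, boron and the halogen adding to one side over four centres and so is the other.

One group separates the two reactions: the substituent on C5 is a 4-(trifluoromethyl)phenyl ring in the 4-(trifluoromethyl)phenyl member and an isopropyl group in the isopropyl member. The left-hand side of each reaction holds two separate molecules: a terminal alkyne, with a triple bond between C5 and C2, and boron trichloride, in which B1 carries three chlorine atoms, Cl9 among them. The right-hand side of each reaction holds one molecule, an alkene with a dichloroboryl group on C2 and Cl9 on C5. That molecule has two bonds that the left-hand side lacks, the new bond C2-B1 and the new bond C5-Cl9, while B1-Cl9 is lost. C2-C5, a triple bond on the left-hand side, is a double bond on the right-hand side, and as drawn B1 and Cl9 stand cis across it. The changed group is bonded directly to C5 on both sides, and so sits on an atom whose bonds change. In the 4-(trifluoromethyl)phenyl member, a ring carbon is the atom bonded to C5, and the trifluoromethyl group stands further off, at the opposite ring position. In the isopropyl member, the bond to C5 comes from the central carbon, which bears two methyl groups.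

The same structures, those optimised in the gas phase, are used in both media; both reaction energies are defined alike: the difference between the separate, relaxed molecules of the two sides, with the left-hand side subtracted; only the medium changes; the reaction energies stay electronic and at B3LYP-D3(BJ)/def2-SVP; two reaction energies within 1.0 kcal/mol of each other are too close to call; otherwise the more negative one is named as the lower.

The reaction energies in the gas phase are -21.4 kcal/mol (the 4-(trifluoromethyl)phenyl member) and -24.3 kcal/mol (the isopropyl member), so that the isopropyl member lies 2.9 kcal/mol lower.

In a conductor-like polarizable continuum model of acetonitrile the reaction energy of the 4-(trifluoromethyl)phenyl member is -20.7 kcal/mol and that of the isopropyl member -23.3 kcal/mol; the two differ by 2.6 kcal/mol, with the isopropyl member the lower.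

The difference, the isopropyl member's reaction energy less the 4-(trifluoromethyl)phenyl member's, is what a formal exchange would cost or give: the isopropyl member's reaction forwards together with the 4-(trifluoromethyl)phenyl member's backwards.

The step from the gas phase to the conductor-like model of acetonitrile changes the reaction energy of the 4-(trifluoromethyl)phenyl member by +0.7 kcal/mol and that of the isopropyl member by +1.0 kcal/mol; the difference reads -2.9 kcal/mol in the gas phase and -2.6 kcal/mol in the conductor-like model of acetonitrile and so changes by 0.3 kcal/mol.

Within the class (33 counted pairs from 38 reactions), 0.4 kcal/mol is the median size of a difference's change, 1.1 kcal/mol that of a reaction energy's shift; in eight pairs out of ten the change is 0.6 kcal/mol or less; for the 23 pairs that can be ranked in the gas phase, the ranking in the conductor-like model of acetonitrile is the same in 22, reversed in none and too close to call in 1; this pair is part of that count.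

For a pair of the class that was not counted, take the difference as it stands in the gas phase and use that value in the conductor-like model of acetonitrile: eight pairs out of ten stay within 0.6 kcal/mol; the ranking is kept in 22 of 23 ranked pairs; one reaction energy alone shifts by 1.1 kcal/mol in the median, at least double the 0.4 kcal/mol of a difference; the counts compare one setting with the other and give no verdict on the continuum model.

This pair's own difference changes by 0.3 kcal/mol between the two settings, within the rule's 0.6 kcal/mol; in the gas phase as in the conductor-like model of acetonitrile, the lower reaction energy belongs to the isopropyl member.

How often such an estimate holds was counted on some computed cases of the class; for further cases it may hold less often.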